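Look at the two starting materials as drawn, the formyl member `C[C:8](=O)[O:1]/[C:7](C)=[C:3](/C=O)[C:5](=[O:9])C(F)(F)F` and the bromo member `C[C:8](=O)[O:1]/[C:7](C)=[C:3](/Br)[C:5](=[O:9])C(F)(F)F`. Both carry an acetyl group on the enol oxygen O1, and O1 sits on C7, which also bears a methyl group. C7 is double-bonded to C3. C3 is joined to the ketone carbon C5, and C5 bears O9 and a trifluoromethyl group. The acetyl carbon C8 is the atom that moves: O9-C8 forms and O1-C8 breaks, as `C[C:8](=O)[O:1]/[C:7](C)=[C:3](/C=O)[C:5](C(F)(F)F)=[O:9]>>C[C:8](=O)[O:9]/[C:5](C(F)(F)F)=[C:3](/C=O)[C:7](C)=[O:1]` has it. Around those two bonds the double bonds shift. C5-C3 rises to a double bond, C7-O1 rises to a double bond, O9-C5 drops to a single bond and C3-C7 drops to a single bond.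

The one change between the members is the group on C3, a formyl group in one and a bromine atom in the other. No bond to C3 forms or breaks. Its bonds to C5 and C7 are the ones that change order, and the varied group sits right on that carbon.

The forecaster pictured an acetyl fragment with cation-like character in the transition state. It expected a partial negative charge to spread over O1, C3 and O9. The forecaster reasoned that a group on C3 able to take up that charge by conjugation should lower the barrier. The formyl group would do this directly, spreading the charge onto a further oxygen. Bromine was thought to help through induction only, with lone pairs that would push back. The forecaster expected the formyl member to have the lower barrier, and it guessed a size for the gap.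

Here barriers are counted from the reactant at its lowest located minimum; unless something else is named they are given in electronic energy, in the gas phase, at ωB97M-V/def2-TZVP//B3LYP-D3(BJ)/def2-SVP. The blind forecast that the formyl member would have the lower barrier holds: the barrier in electronic energy above the reactant at its lowest located minimum at ωB97M-V/def2-TZVP//B3LYP-D3(BJ)/def2-SVP in the gas phase for the bromo member, 14.9 kcal/mol, is higher than that for the formyl member, 11.6 kcal/mol. On the size of the gap, the blind forecast of 2.0 kcal/mol for the gap by which the formyl member would lie below the other, both barriers taken in electronic energy above the reactant at its lowest located minimum at ωB97M-V/def2-TZVP//B3LYP-D3(BJ)/def2-SVP in the gas phase, came out 1.3 kcal/mol too small, which counts as a hit. With formyl in place of bromine on C3, the barrier in electronic energy above the reactant at its lowest located minimum at ωB97M-V/def2-TZVP//B3LYP-D3(BJ)/def2-SVP in the gas phase of the formyl member lies 3.3 kcal/mol below that of the bromo member.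

Now to the transition states. In what follows, by bond order is meant the Wiberg bond order in the IAO basis, by charge the IAO charge, at B3LYP-D3(BJ)/def2-SVP. C8 is where the two reacting bonds meet, and O9 and O1 are their other ends. With a new group on C3, one asks how far O9-C8 has formed at the saddle point, how far O1-C8 has broken, and what charge each of the three atoms carries. At the saddle point, the two members are about the same in the share of its change in bond order that O9-C8 has made, the share of its change in bond order that O1-C8 has made, the charge on O9, the charge on O1 and the charge on C8, all at the transition state. As for its place along the path, the transition state is central in both members.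

The step ends with the acetyl group on O9, in `CC(=O)O/C(=C(/C=O)C(C)=O)C(F)(F)F` for the formyl member and `CC(=O)O/C(=C(/Br)C(C)=O)C(F)(F)F` for the bromo member. For the energy of the whole step, the reaction energy in electronic energy between the separate, relaxed molecules of the two sides at ωB97M-V/def2-TZVP//B3LYP-D3(BJ)/def2-SVP in the gas phase for the formyl member, 0.8 kcal/mol, is higher than that for the bromo member, -0.3 kcal/mol. A second pair of barriers stands beside the first: the barrier in electronic energy above the reactant at its lowest located minimum at B3LYP-D3(BJ)/def2-SVP in the gas phase for the formyl member, 9.8 kcal/mol, is lower than that for the bromo member, 13.4 kcal/mol.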